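`O=[C:6]([CH:7]=[N+:3]=[N-:4])[CH2:5]c1ccccn1`

The bonds to make and break are these: C5-C7 has to form, while C5-C6 and C7-N3 have to break, in the reaction as drawn, `O=[C:6]([CH:7]=[N+:3]=[N-:4])[CH2:5]c1ccccn1>>[N:4]#[N:3].O=[C:6]=[CH:7][CH2:5]c1ccccn1`. As drawn, from left to right, this step is a Wolff rearrangement.

Start with the reactant, `[N-:4]=[N+:3]=[CH:7][C:6](=O)[CH2:5]c1ccccn1`. What is it? It is a diazo ketone whose carbonyl carbon is C6. C6 bears the carbonyl oxygen and has two carbon neighbours. One is C7, a carbon with a single hydrogen that carries the diazo group: C7 is double-bonded to N3, and N3 is double-bonded to the terminal N4. As drawn, N3 has a formal positive charge and N4 a formal negative charge. The other neighbour is C5, a methylene carbon with two hydrogens, and C5 bears a pyridine ring. Which ring atom holds it? It is the ring carbon next to the ring nitrogen, in a six-membered ring with one nitrogen among its atoms. The ring is drawn the same on both sides of the reaction.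

Now read the right-hand side, where you find two products. One is `[N:4]#[N:3]`, dinitrogen, made of N3 and N4. C7-N3 breaks, and N3-N4, drawn double in the reactant, is triple in this molecule. The other product is `O=[C:6]=[CH:7][CH2:5]c1ccccn1`, a ketene. What is new in it? C5-C7 is a new bond, so the methylene carbon C5 and its pyridine ring now stand on C7. C6-C7 rises to a double bond, so C6 now bears two double bonds, one to oxygen and one to C7, and C7 bears its hydrogen and C5.

In this class one molecule passes through the saddle point; level, geometries and harmonic frequencies: B3LYP-D3(BJ)/def2-SVP, gas phase; both barriers count from the reactant at its lowest located minimum. Zero-point energy is what a molecule's vibrations keep at absolute zero; a barrier takes in its change from starting point to saddle point. In electronic energy 44.1 kcal/mol, with zero-point energy 40.3 kcal/mol: this reaction's correction comes to -3.8 kcal/mol. In the 104 reactions counted for this class the median correction is -3.6 kcal/mol, four in five from -3.9 kcal/mol to -3.3 kcal/mol. Taking 3.6 kcal/mol off the electronic barrier of each of these reactions gave the one with zero-point energy to within 0.3 kcal/mol in at least four cases in five: the margin to keep. What the median correction gives here, 40.5 kcal/mol, misses the computed 40.3 kcal/mol by 0.2 kcal/mol: inside the margin. With the geometries unchanged, a better level, ωB97M-V/def2-TZVP, gives this step an electronic barrier of 33.7 kcal/mol.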